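What do the drawn structures alone tell us? One partner is `Fc1ccc([C:1]#[N+:5][O-:4])cc1`. Its carbon C1 carries a benzene ring with a fluorine atom opposite the point of attachment, and C1 is triply bonded to N5, which bears a formal positive charge and holds O4 with a formal negative charge. The other partner is `C1[CH:2]=[CH:3]1`, a ring of three carbons in which C2 and C3 share the double bond and each carries one hydrogen; the third carbon is a methylene group joined to both. The product is `Fc1ccc([C:1]2=[N:5][O:4][C@@H:3]3C[C@H:2]23)cc1`.

Which bonds have to change to get there? C1-C2 forms and O4-C3 forms. C1-N5 drops to a double bond, and C2-C3 drops to a single bond. The three-membered ring stays in the product, now sharing the carbons C2 and C3 with a new ring that also contains C1, N5 and O4. In the transition state the reacting atoms form a ring of five.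

The drawing settles nothing further. Where on the path does the transition state lie? How high is it? Do the bond changes come in one stage or in several? And where do the two new bonds stand near the start and near the end of the stretch in which they change?

A sceptic first wants to know what a quoted number means. On the meaning of the electronic quantities, charges are IAO charges and bond orders are Wiberg bond orders in the IAO basis. On the energies, the level is B3LYP-D3(BJ)/def2-SVP in the gas phase and the energies are given in electronic energy, unless something else is named; a barrier is counted from the complex of the two partners.

Now the reactant end of the path. The things to look at are the two gaps, from C1 to C2 and from O4 to C3, and what has been paid in energy with the atoms at those distances. In the calculation, 2% into the stretch of the path in which the bonds change, the electronic energy at B3LYP-D3(BJ)/def2-SVP in the gas phase stands at 6.7 kcal/mol above the complex of the two partners; C1-C2 is 2.55 Å long (bond order 0.06), O4-C3 is 2.61 Å long (0.06).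

The next thing to know is where the top is. On that, the transition state lies at 24% of the stretch of the path in which the bonds change. Does that position count as a verdict on its character? Judged by how far the bond changes have come, the transition state is early.

How high is that top? The path's own level yields a barrier of 10.4 kcal/mol in electronic energy above the complex of the two partners at B3LYP-D3(BJ)/def2-SVP in the gas phase. A single method is one witness only, and a second one on the same geometry returns a barrier of 13.1 kcal/mol in electronic energy above the complex of the two partners at ωB97M-V/def2-TZVP//B3LYP-D3(BJ)/def2-SVP in the gas phase.

What of the course of the bond changes? As for its shape, along the path the bonds change in one stage. For each new bond the midpoint of its change can be located: C1-C2 reaches half of its change at 41% of the stretch of the path in which the bonds change, and O4-C3 reaches half of its change at 51% of that stretch.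

Last, the product side. The same two distances are the ones to inspect, along with their bond orders and the energy of the system at that place. Computed for this part of the path, 74% into the stretch of the path in which the bonds change, the electronic energy at B3LYP-D3(BJ)/def2-SVP in the gas phase stands at 28.0 kcal/mol below the complex of the two partners; C1-C2 is 1.65 Å long (bond order 0.91), O4-C3 is 1.92 Å long (0.69).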